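The forecaster reasoned that the diazo compound would act as a dipole and add across the alkene in a cycloaddition. Partner A is `C[C:1](C)=[N+:9]=[N-:5]`, which bears C1, N5 and N9, and partner B is `[CH2:8]=[C:6](C)C`, which bears C6 and C8. Both C1 and C6 carry two methyl groups, whereas C8 is a methylene end and N5 the terminal nitrogen. C1-C6 forms between the two carbons that bear the methyl groups, and N5-C8 forms at the other end of the new ring. The drawn product is a five-membered ring of C1, N9, N5, C8 and C6. C1-N9 drops to a single bond, and C6-C8 drops to a single bond.

The forecaster argued that C1 would be the nucleophilic end of the dipole and N5 its electrophilic end. It reasoned that C8 would be the electron-rich end of the alkene and C6 the carbon able to bear positive charge. It mistakenly concluded that pairing C1 with C6 should mismatch the frontier orbital coefficients, although by its own assignments this is the matched pairing. The forecaster expected the methyl groups on C1 and C6 to eclipse one another in the approach. In its view, both the supposed mismatch and the eclipsing should raise the barrier above that of a diazo addition lacking such methyl groups. The forecaster pictured the repulsion of these methyl groups holding C1 and C6 apart, so C1-C6 would stay the longer contact at the transition state. N5-C8 should stay the tighter contact, with no such pair of groups at that end. The forecaster expected a strongly exothermic ring closure and a difficult approach to offset each other, and it concluded that the transition state would be central.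

Now the calculation: barriers are counted from the separated molecules; unless something else is named they are given in electronic energy, in the gas phase, at ωB97M-V/def2-TZVP//B3LYP-D3(BJ)/def2-SVP. The overall step carries a reaction energy in electronic energy between the separate, relaxed molecules of the two sides at ωB97M-V/def2-TZVP//B3LYP-D3(BJ)/def2-SVP in the gas phase that comes to -39.2 kcal/mol. How high is the climb on the way there? It comes out as a barrier of 18.0 kcal/mol in electronic energy above the separated molecules at ωB97M-V/def2-TZVP//B3LYP-D3(BJ)/def2-SVP in the gas phase. The blind forecast of 22.0 kcal/mol for the barrier in electronic energy above the separated molecules at ωB97M-V/def2-TZVP//B3LYP-D3(BJ)/def2-SVP in the gas phase came out 4.0 kcal/mol too high.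

What does the saddle point look like? The optimised structure has a single imaginary frequency of 440i cm-1, and the path runs in one stage. In that mode, C1-C6 makes up 55% of the stretching of the two forming bonds in the imaginary mode, and N5-C8 makes up 45% of the stretching of the two forming bonds in the imaginary mode. For the carbon-carbon contact, the saddle point has C1-C6 at 2.36 Å at the transition state. The forecast of 2.50 Å for C1-C6 came out 0.14 Å too long, which counts as a hit. For the nitrogen-carbon contact, the same structure has N5-C8 at 2.17 Å. The forecast of 2.20 Å for N5-C8 came out 0.03 Å too long, which counts as a hit. The path ends with C1-C6 at 1.57 Å at the product end of the path and N5-C8 at 1.48 Å.

Bond orders and charges give the next view of the saddle point, and charges are IAO charges and bond orders are Wiberg bond orders in the IAO basis, at B3LYP-D3(BJ)/def2-SVP. The bond order of C1-C6 at the transition state, 0.33, and that of N5-C8, 0.35, are about the same. Among the bonds drawn as double bonds in the reactants, the calculation finds a bond order of 1.23 for C1-N9 at the transition state, a bond order of 1.53 for C6-C8 and a bond order of 2.25 for N9-N5. How much charge passes between the two molecules at this point? Partner A has given up 0.07 e of charge at the transition state, and partner B has taken up 0.07 e of charge at the transition state. How far have the two new bonds come? C1-C6 stands at 34% of its change in bond order at the transition state, and N5-C8 stands at 35% of its change in bond order. On average the two forming bonds stand at 35% of their change in bond order. As for the place of the saddle point along the path, the blind forecast that the transition state would be central does not hold: this is an early transition state.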